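Let us put the structures on the board and read them slowly. The reaction as drawn is `CC(C)(C)O[C@H:1]1[CH:5]=[CH:2][C:9]1=O>>CC(C)(C)O/[CH:1]=[CH:5]/[CH:2]=[C:9]=O`. On the left stands a four-membered ring. Going round it we meet C1, then C5, then C2, then C9. C1 carries one hydrogen and a tert-butoxy group, bound through its oxygen, and it is a stereocentre as drawn. C5 and C2 carry one hydrogen each and share the double bond of the ring. C9 carries the carbonyl oxygen and no hydrogen. So the carbonyl carbon C9 stands right next to C1, the carbon with the ether oxygen, and the bond between these two atoms is the one that goes.

As drawn, from left to right, this step is an electrocyclic ring opening of a cyclobutenone to a vinylketene.

On the right the ring is gone, and a chain of four carbons runs from C1 through C5 and C2 to C9. The two sides are isomers, and each of C1, C5 and C2 has its one hydrogen on both sides of the arrow. The tert-butoxy group stays on C1, which is now an alkene carbon, so the stereocentre is gone. Reading the two drawings against each other, C9-C1 breaks. C5-C1 rises to a double bond. C2-C5 drops to a single bond. C9-C2 rises to a double bond, and C9 keeps its oxygen, so this carbon now has double bonds on two sides.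

Now we walk along the path. What follows is electronic energy at B3LYP-D3(BJ)/def2-SVP in the gas phase wherever nothing else is named, with each barrier counted from the minimum at the reactant end of the path. By bond order is meant the Wiberg bond order in the IAO basis, by charge the IAO charge. We keep our eye on C9-C1: 4% of the way along the stretch of the path in which the bonds change the electronic energy at B3LYP-D3(BJ)/def2-SVP in the gas phase lies 4.8 kcal/mol above the minimum at the reactant end of the path; C9-C1 measures 1.66 Å (bond order 0.83).

How far along the stretch has C9-C1 gone by the middle of its change? C9-C1 has made half of its change by 55% of the stretch of the path in which the bonds change. Where does the transition state lie? The transition state comes at 58% of that stretch. And how far has the bond change come at that saddle point? Judged by how far the bond change has come at the transition state, 56% (under 40% early, over 60% late), the transition state is central; the per cent of the stretch says where it lies on the way, which is another measure. How high is it? The climb comes out as a barrier in electronic energy above the minimum at the reactant end of the path at B3LYP-D3(BJ)/def2-SVP in the gas phase that comes to 20.1 kcal/mol. Beside it stands a barrier in electronic energy above the minimum at the reactant end of the path at ωB97M-V/def2-TZVP//B3LYP-D3(BJ)/def2-SVP in the gas phase that comes to 23.6 kcal/mol. The path runs in one stage.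

We go back to C9-C1 once more: 98% of the way along the stretch of the path in which the bonds change the electronic energy at B3LYP-D3(BJ)/def2-SVP in the gas phase lies 7.4 kcal/mol above the minimum at the reactant end of the path; C9-C1 measures 2.44 Å (bond order 0.10). The path goes on beyond the point at 98% of that stretch: the energy there is still 14.0 kcal/mol above the minimum at the product end of the path. The step has a reaction energy of -6.6 kcal/mol in electronic energy between the minima at the two ends of the path at B3LYP-D3(BJ)/def2-SVP in the gas phase.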